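In `CC(C)C[C:9](=[CH2:8])/[CH:2]=[CH:5]\[CH3:3]>>CC(C)C/[C:9]([CH3:8])=[CH:2]/[CH:5]=[CH2:3]` one bond has to be made, H3-C8, and one has to be broken, H3-C3. The step drawn here, read from left to right, is a [1,5]-sigmatropic hydrogen shift.

The reactant is a conjugated diene whose two double bonds, C9-C8 and C5-C2, are joined by the single bond C2-C9. C8 is a methylene end with two hydrogens and no substituent. C9 bears no hydrogen: it is bonded to C8, to C2 and to an isobutyl group. C2 and C5 each bear one hydrogen. C5 also carries C3, a methyl group with H3 as one of its three hydrogens. The double bond C5-C2 is drawn Z, with C3 and C9 on the same side of it. The chain on which the step acts runs C3, C5, C2, C9, C8: five carbons, with H3 on one terminal carbon and the methylene carbon C8 at the other terminus. The isobutyl group stands on C9, off this chain, and none of its bonds changes.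

Four carbon-carbon bonds change their order as drawn. C5-C2 drops to a single bond and C9-C8 drops to a single bond; C3-C5 rises to a double bond and C2-C9 rises to a double bond. No carbon-carbon bond forms or breaks. The product is again a conjugated diene: C3 is now a methylene end, and C8 is a methyl group that holds the former H3. C9 bears this methyl group and the isobutyl group, and the new double bond C2-C9 is drawn with C8 and C5 on the same side.

Counted from the reactant at its lowest located minimum: electronic energies, gas phase, geometries from B3LYP-D3(BJ)/def2-SVP throughout. The barrier of this step: 32.3 kcal/mol at B3LYP-D3(BJ)/def2-SVP; 33.7 kcal/mol at B3LYP-D3(BJ)/def2-TZVP; the move, +1.4 kcal/mol. The class's own record, 502 steps computed alike: a median move of +1.4 kcal/mol, eight of ten from +0.7 kcal/mol to +1.9 kcal/mol: this step lies inside that span. Add the class's median to a barrier at B3LYP-D3(BJ)/def2-SVP: in eight of ten or more of these steps the sum lay within 0.7 kcal/mol of the barrier at B3LYP-D3(BJ)/def2-TZVP; on a next step of the class allow for as much. Held against this step: the sum, 33.7 kcal/mol, lies 0.0 kcal/mol from the barrier at B3LYP-D3(BJ)/def2-TZVP, 33.7 kcal/mol: inside the allowance.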